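Let us put the step on the board and look at it for a while: `N(/NC(COc1ccccc1Br)=O)=C\c1c(C)nn(-c2ccccc2)[c:6]1[Cl:3].c1c[c:8]([O-:1])ccc1F>>c1cc(Br)c(OCC(=O)N/N=C/c2c(nn([c:6]2[O:1][c:8]2ccc(F)cc2)-c2ccccc2)C)cc1.[Cl-:3]`. The forecaster reasoned that the five-membered ring would be electron-rich by nature. It thought that activation would come mainly from the azole framework, the nitrogen carrying the phenyl group and the acylhydrazone carbon-nitrogen double bond on the neighbouring ring carbon. The forecaster judged that conjugated imine to be only a moderate acceptor, so it expected no deep addition intermediate. The forecaster pictured a single concerted event with no stable adduct.

How high should the barrier be? In the gas phase a bare phenoxide should be a strong nucleophile, and the fluorine para to oxygen would weaken it only slightly. The forecaster reasoned that the phenoxide would bind tightly to the acidic nitrogen-hydrogen of the hydrazide and to nearby carbon-hydrogen bonds. Reaching C6 would mean giving up that contact, since the amide arm would lie away from the reacting carbon or could only partly follow. The forecaster concluded that this cost would push the barrier above what the intrinsic reactivity suggested.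

And the two bonds at the transition state? The forecaster expected the carbon-oxygen bond to be advanced but long, since phenoxide would be a good donor and the ring would accept charge only moderately. It expected the carbon-chlorine bond to be stretched, since the lack of a stable adduct would assist chloride in leaving.

Now we turn to what stands on the board as drawn. The drawing shows an attack of an anion at an aromatic carbon that bears a halogen. Between the two sides, C6-O1 forms and C6-Cl3 breaks.

We need a scale for the energies before we ask how high the climb is. Both energies and geometries rest on a neural network potential, OrbMol v2. Barriers count from the complex of the two partners, as gas-phase electronic energy.

For this step we find a 9.7 kcal/mol barrier. The blind forecast of 22.0 kcal/mol for the barrier turned out 12.3 kcal/mol too high. For the step as a whole we note a -20.2 kcal/mol reaction energy, from the first minimum to the last, the products staying together as one complex. A single arrangement and conformer of the partners was followed, and a lower one is not ruled out.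

Let us look at the saddle point itself. GFN2-xTB gave the Wiberg bond orders and the charges. There we find C6-O1 with a bond order of 0.38 in the transition structure, C6-Cl3 with a bond order of 0.93 and C8-O1 with a bond order of 1.23. Between the two molecules, the substrate has taken up electron density at the saddle point, and the 4-fluorophenoxide has given up electron density at the saddle point.

Now the lengths, beginning with the new bond. The product has C6-O1 at 1.34 Å at the path's product end, and the saddle point has C6-O1 of length 1.88 Å at the transition state. The guess of 1.85 Å for C6-O1 was 0.03 Å too short.

That leaves the chlorine on the ring. The reactant has a C6-Cl3 distance of 1.70 Å in the path's first minimum, and the saddle point has a C6-Cl3 distance of 1.76 Å in the transition structure. The guess of 2.05 Å for C6-Cl3 ended up 0.29 Å too long. The potential stands in for ωB97M-V in def2-TZVPD. To agree with DFT on like steps, the energy of the saddle point was lowered by three tenths of a kcal/mol.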